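Which bonds change when this peracid meets this alkene, and how far does the barrier depend on the calculation behind it?

Here is the step as drawn: `C[C:3]([N+](=O)[O-])=[CH2:2].Fc1c(F)c(F)c([C:8](=[O:9])[O:5][OH:10])c(F)c1F>>C[C@:3]1([N+](=O)[O-])[CH2:2][O:10]1.Fc1c(F)c(F)c([C:8]([OH:9])=[O:5])c(F)c1F`. The step drawn here, read from left to right, is an epoxidation of an alkene by a peracid (the Prilezhaev reaction).

Start with what sits on the reacting atoms. In the alkene, C2 is a bare methylene end with two hydrogens, and C3 carries a methyl group and a nitro group, whose nitrogen has a formal positive charge and one of whose oxygens has a formal negative charge. In the peracid, C8 carries a benzene ring whose other five positions all hold fluorine, along with the carbonyl oxygen O9 and the oxygen O5. O5 is joined to O10, and O10 holds the hydrogen H10.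

Now take the bonds one at a time. O10 is lost from the peracid: O10-O5 breaks, and O10-H10 breaks as well. The same O10 bonds to both alkene carbons: C2-O10 and C3-O10 form, and C2-C3 drops to a single bond. H10 stays with the acid fragment, passing to the carbonyl oxygen, where the new bond H10-O9 forms. Within that fragment, C8-O9 drops to a single bond and O5-C8 rises to a double bond, so the two oxygens on C8 trade roles.

What is new on the alkene side is a three-membered ring of C2, C3 and O10. C3 now bears four different substituents, the methyl group, the nitro group, C2 and O10, and is drawn with a defined configuration. The other product is pentafluorobenzoic acid, with O5 as its carbonyl oxygen and O9 holding the former H10.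

Geometries from B3LYP-D3(BJ)/def2-SVP; on them electronic energies in the gas phase, barriers from the separated molecules. Between B3LYP-D3(BJ)/def2-SVP and B3LYP-D3(BJ)/def2-TZVP this step's barrier moves by +1.3 kcal/mol: from 14.9 kcal/mol to 16.2 kcal/mol. The 149 steps of its class computed alike show +1.9 kcal/mol in the median for that change, eight of ten between +0.8 kcal/mol and +3.1 kcal/mol: this step lies inside that span. For a next step of this class computed alike: add the class's median to the barrier at B3LYP-D3(BJ)/def2-SVP and allow for 1.2 kcal/mol: so near the sum came to the barrier at B3LYP-D3(BJ)/def2-TZVP in eight of ten or more of these steps. Held against this step: the sum, 16.8 kcal/mol, lies 0.6 kcal/mol from the barrier at B3LYP-D3(BJ)/def2-TZVP, 16.2 kcal/mol: inside the allowance.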